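I look at the bonds in this reaction: `FC(F)[C:4]#[N+:3][S-:5].C1C[C:6](=[O:7])CCO1>>FC(F)[C:4]1=[N:3][S:5][C:6]2(CCOCC2)[O:7]1`. Two bonds have to be made: C4-O7 and S5-C6. O7-C6 drops to a single bond. C4-N3 is drawn triple on the left and double on the right. C4 carries the difluoromethyl group. C6 is the carbonyl carbon of a ring of six atoms. S5 bears the negative formal charge on the left, N3 the positive one. The product holds a new ring of five atoms, sharing one atom with the old ring. As drawn, from left to right, this step is a 1,3-dipolar cycloaddition of a nitrile sulfide to a carbonyl group.

One saddle point stands between these two ends. How high is it? And what do I mean by high: which kind of energy, which level, which medium? I have to fix a reference before I quote anything. I fix the convention here: the level is ωB97M-V/def2-TZVP//B3LYP-D3(BJ)/def2-SVP in the gas phase and the energies are given in electronic energy, unless something else is named; a barrier is counted from the separated molecules. On that footing the calculation gives a barrier of 5.7 kcal/mol in electronic energy above the separated molecules at ωB97M-V/def2-TZVP//B3LYP-D3(BJ)/def2-SVP in the gas phase.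

Now I change only the kind of energy, one step at a time. With zero-point energy added I get a barrier of 6.7 kcal/mol in electronic energy with zero-point energy above the separated molecules at ωB97M-V/def2-TZVP//B3LYP-D3(BJ)/def2-SVP in the gas phase. For enthalpy I write down a barrier of 6.4 kcal/mol in enthalpy above the separated molecules at ωB97M-V/def2-TZVP//B3LYP-D3(BJ)/def2-SVP in the gas phase. Free energy is the next stop, and there I find a barrier of 18.8 kcal/mol in free energy (harmonic, 1 atm) above the separated molecules at ωB97M-V/def2-TZVP//B3LYP-D3(BJ)/def2-SVP in the gas phase. The treatment of low modes after Grimme gives each vibration an entropy between that of a harmonic oscillator and that of a free rotor, closer to the rotor the softer the vibration, and it leaves zero-point energy and enthalpy harmonic. With that treatment I have a barrier of 19.9 kcal/mol in free energy (low modes after Grimme, 1 atm) above the separated molecules at ωB97M-V/def2-TZVP//B3LYP-D3(BJ)/def2-SVP in the gas phase. Now I switch the standard state. The harmonic treatment comes to a barrier of 16.9 kcal/mol in free energy (harmonic, 1 M) above the separated molecules at ωB97M-V/def2-TZVP//B3LYP-D3(BJ)/def2-SVP in the gas phase. The low-mode treatment comes to a barrier of 18.1 kcal/mol in free energy (low modes after Grimme, 1 M) above the separated molecules at ωB97M-V/def2-TZVP//B3LYP-D3(BJ)/def2-SVP in the gas phase.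

Next I keep the geometries and change the method. In the calculation, keeping the structures of the saddle point and of the minima on both sides as B3LYP-D3(BJ)/def2-SVP gave them, the barrier in electronic energy above the separated molecules in the gas phase is 3.5 kcal/mol at B3LYP-D3(BJ)/def2-SVP, 10.9 kcal/mol at B3LYP/6-31G(d), 6.7 kcal/mol at B3LYP-D3(BJ)/def2-TZVP, 3.0 kcal/mol at PBE0-D3(BJ)/def2-SVP and 5.7 kcal/mol at ωB97M-V/def2-TZVP. Each one now goes against the geometry's own level. Taking them in turn, going from B3LYP-D3(BJ)/def2-SVP to B3LYP/6-31G(d)//B3LYP-D3(BJ)/def2-SVP, in electronic energy in the gas phase, raises the barrier, counted from the separated molecules, by 7.4 kcal/mol. Then going from B3LYP-D3(BJ)/def2-SVP to B3LYP-D3(BJ)/def2-TZVP//B3LYP-D3(BJ)/def2-SVP, in electronic energy in the gas phase, raises the barrier, counted from the separated molecules, by 3.2 kcal/mol. And going from B3LYP-D3(BJ)/def2-SVP to PBE0-D3(BJ)/def2-SVP//B3LYP-D3(BJ)/def2-SVP, in electronic energy in the gas phase, moves the barrier, counted from the separated molecules, by 0.5 kcal/mol, which counts as about the same.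

Last I vary the medium, through four continuum settings. I begin here: going from the gas phase to a conductor-like polarizable continuum model of toluene at B3LYP-D3(BJ)/def2-SVP, in electronic energy, raises the barrier, counted from the separated molecules, by 2.5 kcal/mol. Then going from the gas phase to the SMD (solvation model based on density) continuum model of toluene at B3LYP-D3(BJ)/def2-SVP, in electronic energy, raises the barrier, counted from the separated molecules, by 3.8 kcal/mol. Then going from the gas phase to a conductor-like polarizable continuum model of acetonitrile at B3LYP-D3(BJ)/def2-SVP, in electronic energy, raises the barrier, counted from the separated molecules, by 4.7 kcal/mol. And going from the gas phase to the SMD (solvation model based on density) continuum model of acetonitrile at B3LYP-D3(BJ)/def2-SVP, in electronic energy, raises the barrier, counted from the separated molecules, by 5.5 kcal/mol.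

Where does the step lead? The path shows a -24.9 kcal/mol reaction energy in electronic energy between the minima at the two ends of the path at B3LYP-D3(BJ)/def2-SVP in the gas phase. The step has a -36.0 kcal/mol reaction energy in electronic energy between the minima at the two ends of the path at ωB97M-V/def2-TZVP//B3LYP-D3(BJ)/def2-SVP in the gas phase.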